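We start at the reactant end of the path, with the two molecules as drawn and every bond where the drawing puts it. On the board we write the whole step: `FC(F)(F)[C:5]#[N+:2][O-:9].CC[CH:1]=[S:7]>>CC[C@@H:1]1[O:9][N:2]=[C:5](C(F)(F)F)[S:7]1`. The step drawn here, read from left to right, is a 1,3-dipolar cycloaddition of a nitrile oxide to a thiocarbonyl group.

Let us take the left side atom by atom. In `FC(F)(F)[C:5]#[N+:2][O-:9]` we have three atoms in a row: C5, N2 and O9. C5 carries the trifluoromethyl group and is joined to N2 by a triple bond. N2 bears a formal positive charge, O9 bears a formal negative charge, and a single bond joins the two. In `CC[CH:1]=[S:7]` C1 and S7 share a double bond, and C1 also holds one hydrogen and an ethyl group.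

Now the right side. In `CC[C@@H:1]1[O:9][N:2]=[C:5](C(F)(F)F)[S:7]1` the atoms C1, O9, N2, C5 and S7 make a ring of five. C1 keeps its hydrogen and its ethyl group, and C5 keeps the trifluoromethyl group. Two bonds form, C5-S7 and O9-C1, so each end of the row of three atoms meets one end of the carbon-sulfur double bond. S7-C1 drops to a single bond. C5-N2 is drawn triple on the left and double on the right. The formal charges on N2 and O9 are gone on the right side.

The drawing has given us the atoms and the bonds, and from here on we turn to the calculation. Barriers are counted from the complex of the two partners; unless something else is named they are given in electronic energy, in the gas phase, at B3LYP-D3(BJ)/def2-SVP. By bond order is meant the Wiberg bond order in the IAO basis, by charge the IAO charge.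

We keep our eyes on C5, S7, O9 and C1 as we walk along the path. Where does the transition state lie? The transition state comes at 29% of the stretch of the path in which the bonds change. There we look at C5-S7 and O9-C1, and at 29% of the stretch of the path in which the bonds change the electronic energy at B3LYP-D3(BJ)/def2-SVP in the gas phase is 6.6 kcal/mol above the complex of the two partners, with C5-S7 at 2.43 Å (bond order 0.27), O9-C1 at 2.54 Å (0.16).

How high is that barrier? The calculation gives a 6.6 kcal/mol barrier in electronic energy above the complex of the two partners at B3LYP-D3(BJ)/def2-SVP in the gas phase. Beside it stands a 7.7 kcal/mol barrier in electronic energy above the complex of the two partners at ωB97M-V/def2-TZVP//B3LYP-D3(BJ)/def2-SVP in the gas phase.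

How far have the two forming bonds come at this saddle point? The two forming bonds have made 21% of their change in bond order at the transition state, on average: by that measure (under 40% early, over 60% late) it is early; where it lies on the way, in per cent of the stretch, is another measure. The path runs in one stage.

We walk on along the stretch and look at C5-S7 and O9-C1 again, and at 97% of the stretch of the path in which the bonds change the electronic energy at B3LYP-D3(BJ)/def2-SVP in the gas phase is 34.0 kcal/mol below the complex of the two partners, with C5-S7 at 1.85 Å (bond order 0.99), O9-C1 at 1.56 Å (0.85). The point at 97% of that stretch is not the path's end: its energy stands 5.4 kcal/mol above the minimum at the product end of the path. The step as a whole has a -39.4 kcal/mol reaction energy in electronic energy between the minima at the two ends of the path at B3LYP-D3(BJ)/def2-SVP in the gas phase. For steps of this kind the more reliable ωB97M-V/def2-TZVP puts the reaction energy about 10 kcal/mol lower than B3LYP-D3(BJ)/def2-SVP does, which would make it about -49 kcal/mol for this step.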